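`C=[C:2](/[C:4](O)=[CH:3]\C)[NH:8]C`

The bonds at stake are N8-C3 and C4-C3, in the reaction `C=[C:2](/[C:4](O)=[CH:3]\C)[NH:8]C>>C=[C:2]1[C-:4](O)[C@H:3](C)[N@H+:8]1C`. A class here gathers steps in which the same bonds change; in this step a carbon-nitrogen bond forms and a carbon-carbon double bond becomes a single bond; its fellow members are steps that start from one molecule, from a public data set, recomputed here. Of a structure only the changing bonds, and which of them have an atom in common, decide on membership; 10 non-hydrogen atoms is the largest member's size. The reactant `C=[C:2]([NH:8]C)/[C:4](O)=[CH:3]\C` is an open-chain diene with a methylene end. C2 carries that methylene group, the nitrogen N8 of a secondary amine, and C4. N8 bears one hydrogen and a methyl group. C4 carries a hydroxyl group and is doubly bonded to C3, which bears one hydrogen and a methyl group. Along the chain, C2 and C4 stand between N8 and C3, and the reactant holds no ring. N8-C3 forms, and C4-C3 drops to a single bond. The product `C=[C:2]1[C-:4](O)[C@H:3](C)[N@H+:8]1C` contains a four-membered ring of N8, C2, C4 and C3, with the methylene group outside the ring on C2. N8 now bears a formal positive charge and is a stereocentre, with bonds to C2, C3, a hydrogen and a methyl group. C4 bears a formal negative charge beside its hydroxyl group. C3 is a new stereocentre, holding a hydrogen, a methyl group, C4 and N8. The two formal charges stand on opposite corners of the ring, and the molecule as drawn is neutral overall. Both barriers count from the minimum at the reactant end of the path, at B3LYP-D3(BJ)/def2-SVP, with geometries and harmonic frequencies of that level, as an ideal gas at 298.15 K and 1 atm; in this class one molecule passes through the saddle point. A free energy of activation holds more than the electronic barrier: the changes in zero-point energy and thermal enthalpy, and the entropy change times minus the temperature. This step's barrier: 71.5 kcal/mol in electronic energy, 69.9 kcal/mol in free energy; the correction is -1.6 kcal/mol. Over 77 counted steps of the class: a median correction of -1.3 kcal/mol, -2.6 kcal/mol to 0.0 kcal/mol for four in five; this step's correction lies inside that range. With only the electronic barrier of a further step in hand: take off 1.3 kcal/mol, keep 1.3 kcal/mol as margin; at least four of five counted steps lay inside. 71.5 kcal/mol less 1.3 kcal/mol leaves 70.2 kcal/mol; computed: 69.9 kcal/mol; the gap, 0.3 kcal/mol, lies inside the margin.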